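In `[CH2:2]=[S+:7][O-:5].C/[CH:3]=[CH:9]\C(F)(F)F>>C[C@H:3]1[O:5][S:7][CH2:2][C@H:9]1C(F)(F)F`, C3 of the alkene bears a methyl group and C9 a trifluoromethyl group, while C2 of the dipole carries two hydrogens. Within the dipole, O5 has the formal negative charge and its neighbour S7 the formal positive one. C2-C9 and O5-C3 form in the same step, closing a five-membered ring of C2, C9, C3, O5 and S7. C9-C3 and C2-S7 each drop to a single bond. The step drawn here, read from left to right, is a 1,3-dipolar cycloaddition of a sulfine (a thiocarbonyl oxide) to an alkene.

The forecaster pictured C2 as the nucleophilic end of the dipole and C9 as the electron-poor alkene carbon, probably mistakenly, as those roles more likely belong to O5 and C3 respectively. It reasoned that the unsubstituted C2 would meet little hindrance. The forecaster argued that the cis pair of substituents would cost some repulsion in the forming ring. The forecaster concluded that the barrier would lie above that of an unsubstituted alkene and would remain passable. For the energy of the whole step, the forecaster reasoned that two pi bonds would be exchanged for two sigma bonds. It judged that the weak sulfur-oxygen single bond and the cis-disubstituted ring would reduce the energy released. The forecaster concluded that the reaction would run clearly downhill with that reduced release.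

For the numbers that follow, energies are given in electronic energy at ωB97M-V/def2-TZVP//B3LYP-D3(BJ)/def2-SVP in the gas phase, unless something else is named, and a barrier is counted from the separated molecules. The calculation gives a 17.8 kcal/mol barrier in electronic energy above the separated molecules at ωB97M-V/def2-TZVP//B3LYP-D3(BJ)/def2-SVP in the gas phase. The blind forecast of 15.0 kcal/mol for the barrier in electronic energy above the separated molecules at ωB97M-V/def2-TZVP//B3LYP-D3(BJ)/def2-SVP in the gas phase lies 2.8 kcal/mol under the calculated value.

The same saddle point can be priced at several levels. On the geometries optimised at B3LYP-D3(BJ)/def2-SVP, the saddle point's and those of the minima on both sides, the barrier in electronic energy above the separated molecules in the gas phase comes to 6.5 kcal/mol at B3LYP-D3(BJ)/def2-SVP, 15.6 kcal/mol at B3LYP-D3(BJ)/def2-TZVP, 9.2 kcal/mol at M06-2X/6-31G(d), 14.9 kcal/mol at ωB97X-D/6-311+G(d,p) and 17.8 kcal/mol at ωB97M-V/def2-TZVP. Each shift below starts from the level of the geometries. Going from B3LYP-D3(BJ)/def2-SVP to B3LYP-D3(BJ)/def2-TZVP//B3LYP-D3(BJ)/def2-SVP, in electronic energy in the gas phase, raises the barrier, counted from the separated molecules, by 9.1 kcal/mol. In the same way, going from B3LYP-D3(BJ)/def2-SVP to M06-2X/6-31G(d)//B3LYP-D3(BJ)/def2-SVP, in electronic energy in the gas phase, raises the barrier, counted from the separated molecules, by 2.6 kcal/mol. Likewise, going from B3LYP-D3(BJ)/def2-SVP to ωB97X-D/6-311+G(d,p)//B3LYP-D3(BJ)/def2-SVP, in electronic energy in the gas phase, raises the barrier, counted from the separated molecules, by 8.3 kcal/mol.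

Solvent enters last, through four continuum models. Going from the gas phase to a conductor-like polarizable continuum model of acetonitrile at B3LYP-D3(BJ)/def2-SVP, in electronic energy, raises the barrier, counted from the separated molecules, by 2.4 kcal/mol, and going from the gas phase to the SMD (solvation model based on density) continuum model of acetonitrile at B3LYP-D3(BJ)/def2-SVP, in electronic energy, raises the barrier, counted from the separated molecules, by 1.3 kcal/mol. Going from the gas phase to a conductor-like polarizable continuum model of toluene at B3LYP-D3(BJ)/def2-SVP, in electronic energy, raises the barrier, counted from the separated molecules, by 1.3 kcal/mol, and going from the gas phase to the SMD (solvation model based on density) continuum model of toluene at B3LYP-D3(BJ)/def2-SVP, in electronic energy, moves the barrier, counted from the separated molecules, by 0.7 kcal/mol, which counts as about the same.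

The step leads to the five-membered ring. The calculation has a -34.2 kcal/mol reaction energy in electronic energy between the minima at the two ends of the path at ωB97M-V/def2-TZVP//B3LYP-D3(BJ)/def2-SVP in the gas phase. The same path shows a -40.9 kcal/mol reaction energy in electronic energy between the minima at the two ends of the path at B3LYP-D3(BJ)/def2-SVP in the gas phase. The separated species show a -38.5 kcal/mol reaction energy in electronic energy between the separate, relaxed molecules of the two sides at ωB97M-V/def2-TZVP//B3LYP-D3(BJ)/def2-SVP in the gas phase. The blind forecast of -26.0 kcal/mol for the reaction energy in electronic energy between the separate, relaxed molecules of the two sides at ωB97M-V/def2-TZVP//B3LYP-D3(BJ)/def2-SVP in the gas phase lies 12.5 kcal/mol over the calculated value.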